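`C/[C:5](c1ccccc1Cl)=[S+:7]\[O-:6].FC(F)(F)[C:2]#[CH:1]`

On C5 of `C/[C:5](c1ccccc1Cl)=[S+:7]\[O-:6]` sit two groups: a methyl group and a phenyl ring with a chlorine at the ortho position. The chlorine stands on the ring carbon next to the one that holds C5. C5 is joined by a double bond to S7, and S7 carries O6. As drawn, S7 has a positive formal charge and O6 a negative one, and the molecule as a whole is neutral. In the drawing, the methyl group stands on the same side of that double bond as O6, and the chlorophenyl ring stands on the opposite side.

The other molecule, `FC(F)(F)[C:2]#[CH:1]`, is a chain of three carbons with a triple bond between C1 and C2. C1 is the open end of the chain and carries one hydrogen, while C2 carries the trifluoromethyl group.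

The two molecules join at both ends of each reacting unit. In one step, C5-C1 forms as a new bond and O6-C2 forms as a new bond. In the same step, C5-S7 drops to a single bond and C1-C2 drops from a triple to a double bond. No bond is drawn as broken.

The product, `C[C@:5]1(c2ccccc2Cl)[S:7][O:6][C:2](C(F)(F)F)=[CH:1]1`, is a five-membered ring of one sulfur, one oxygen and three carbons. Going round it, the atoms run C5, S7, O6, C2, C1. C5 now has four different partners: the methyl group, the chlorophenyl ring, S7 and C1. C2 keeps the trifluoromethyl group, is bonded to O6 and is double-bonded to C1, which keeps its hydrogen. S7 stands between C5 and O6 and carries no group of its own. The product as drawn has no formal charges.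

43 reactions that we have computed ourselves make up a card of this reaction's class: each, as drawn, a 1,3-dipolar cycloaddition of a sulfine (a thiocarbonyl oxide) to an alkyne, each with a path that joins its two ends; all of them are computed here along the path that bonds the substituted carbon of the alkyne to the oxygen end of the dipole, and vary in the group trans to the oxygen on the thiocarbonyl S-oxide's methyl-bearing carbon and in the group on the triple bond; the card was counted without this reaction, of which the same holds. A barrier counts from the separated molecules; all energies are electronic, at ωB97M-V/def2-TZVP//B3LYP-D3(BJ)/def2-SVP in the gas phase. From 18.5 kcal/mol to 23.8 kcal/mol run the middle eight tenths of the card's barriers; their median, 21.2 kcal/mol, is what the card estimates for this reaction. As an estimate for a member left out, the median of the others has a mean absolute error of 1.7 kcal/mol; for 60% of the members it lies within two kcal/mol. This reaction's calculated barrier is 19.5 kcal/mol. Against the card's middle eight tenths this barrier lies inside the span. The estimate came out 1.7 kcal/mol too high, a miss about as large as the card's mean error of 1.7 kcal/mol. At the saddle point, C5-C1 measures 2.06 Å to 2.26 Å in eight of ten of the card's reactions; the estimate, their median, is 2.12 Å, the calculated length 2.25 Å, 0.13 Å apart; O6-C2 measures 2.08 Å to 2.44 Å in eight of ten of the card's reactions; the estimate, their median, is 2.28 Å, the calculated length 2.09 Å, 0.19 Å apart. Of the two forming bonds the estimate makes O6-C2 the longer; in the calculation it is C5-C1: the wrong way round. Judged by how far the bond changes have come, the transition state is early.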